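`O[CH:7]=[CH2:2].C1[NH:9][CH:4]1[OH:5]`

Six atoms make up the ring in which the bonds change at the saddle point: C2, C7, N9, C4, O5 and H5. Two molecules bring them in. The enol `O[CH:7]=[CH2:2]` supplies C7 and C2, joined by a double bond, with a hydroxyl group on C7. The three-membered ring `C1[NH:9][CH:4]1[OH:5]` supplies N9 and C4, which are ring neighbours, and the hydroxyl group O5-H5 that stands on C4. The product is the open chain `O[CH:7]([CH3:2])[NH:9]C[CH:4]=[O:5]`.

Going round the ring, the changes can be read straight off the drawings. C7-N9 forms, and this ties the nitrogen to the carbon that carries the enol's hydroxyl group. N9-C4 breaks, and with it the small ring opens. C4-O5 rises to a double bond, so C4 ends as an aldehyde carbon. O5-H5 breaks, and the hydrogen goes across to the methylene end of the enol, where C2-H5 forms and leaves a methyl group. C7-C2 drops to a single bond. That makes two bonds formed and two broken, all in the same step.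

For anyone planning around such a step, the question is the height of the climb. How high is the barrier at the level where the geometries were found, and how much does the number move when other levels are applied to the same structures? As to the convention, the level is B3LYP-D3(BJ)/def2-SVP in the gas phase and the energies are given in electronic energy, unless something else is named; a barrier is counted from the separated molecules. The calculation gives a barrier of 32.8 kcal/mol in electronic energy above the separated molecules at B3LYP-D3(BJ)/def2-SVP in the gas phase.

The closest relative by name comes next, the same method without its added term. Here going from B3LYP-D3(BJ)/def2-SVP to B3LYP/def2-SVP//B3LYP-D3(BJ)/def2-SVP, in electronic energy in the gas phase, raises the barrier, counted from the separated molecules, by 5.1 kcal/mol, and the result is a barrier of 37.9 kcal/mol in electronic energy above the separated molecules at B3LYP/def2-SVP//B3LYP-D3(BJ)/def2-SVP in the gas phase.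

Then come the two levels with the other basis set. For one of them, going from B3LYP-D3(BJ)/def2-SVP to M06-2X/def2-TZVP//B3LYP-D3(BJ)/def2-SVP, in electronic energy in the gas phase, raises the barrier, counted from the separated molecules, by 12.6 kcal/mol, and the calculation gives a barrier of 45.5 kcal/mol in electronic energy above the separated molecules at M06-2X/def2-TZVP//B3LYP-D3(BJ)/def2-SVP in the gas phase. For the remaining one, going from B3LYP-D3(BJ)/def2-SVP to ωB97M-V/def2-TZVP//B3LYP-D3(BJ)/def2-SVP, in electronic energy in the gas phase, raises the barrier, counted from the separated molecules, by 9.8 kcal/mol. The calculation then gives a barrier of 42.6 kcal/mol in electronic energy above the separated molecules at ωB97M-V/def2-TZVP//B3LYP-D3(BJ)/def2-SVP in the gas phase.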